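A: Here is the step as drawn: `CO/[CH:3]=[CH:8]/[CH:2]=[C:5](/C(F)(F)F)[CH3:1]>>CO[CH2:3]/[CH:8]=[CH:2]\[C:5](C(F)(F)F)=[CH2:1]`. The methoxy group sits on C3. The trifluoromethyl group sits on C5, which also carries the methyl carbon C1, and C1 holds H1.

B: Which bonds does the drawing change?

A: H1-C1 breaks and H1-C3 forms. C1-C5 rises to a double bond, C2-C8 rises to a double bond, C5-C2 drops to a single bond and C8-C3 drops to a single bond.

A: As drawn, from left to right, this step is a [1,5]-sigmatropic hydrogen shift.

B: And from the structures alone, what would one expect?

A: The forecaster reasoned that H1 would pass from C1 to C3 in one stage, as a single smooth event, with the two bonds to H1 changing together. The forecaster argued that the oxygen on C3 would lose its conjugation and that the shift would be mildly uphill; that should push the transition state past the midpoint and make it late. It expected the barrier to be paid for by stretching a strong carbon-hydrogen bond with rather little help from polarity.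

B: Then let us follow the path. What do the figures along it refer to?

A: Two conventions apply. For the energies, unless something else is named, an energy here is an electronic energy at B3LYP-D3(BJ)/def2-SVP in the gas phase and a barrier is counted from the minimum at the reactant end of the path. For the bonds, by bond order is meant the Wiberg bond order in the IAO basis, by charge the IAO charge.

B: Where do C1, H1 and C3 stand on the way up?

A: 5% into the stretch of the path in which the bonds change, the electronic energy at B3LYP-D3(BJ)/def2-SVP in the gas phase stands at 19.6 kcal/mol above the minimum at the reactant end of the path; H1-C3 is 1.99 Å long (bond order 0.06), H1-C1 is 1.11 Å long (0.89).

B: Where does the transition state lie?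

A: 49% of the stretch of the path in which the bonds change lies before the transition state. The blind forecast that the transition state would be late does not hold: judged by how far the bond changes have come at the transition state, 54% on average (under 40% early, over 60% late), the transition state is central; the per cent of the stretch says where it lies on the way, which is another measure.

B: And the two bonds to H1, H1-C1 and H1-C3: how do they move along the stretch?

A: H1-C1 reaches half of its change at 46% of the stretch of the path in which the bonds change, and H1-C3 reaches half of its change at 48% of that stretch. At the transition state, H1-C1 and H1-C3 are about equally far along. The blind forecast that the two bonds would change together along the path is left without a verdict here.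

B: How high is that transition state?

A: The calculation gives a 42.3 kcal/mol barrier in electronic energy above the minimum at the reactant end of the path at ωB97M-V/def2-TZVP//B3LYP-D3(BJ)/def2-SVP in the gas phase. The path's own profile has a 39.0 kcal/mol barrier in electronic energy above the minimum at the reactant end of the path at B3LYP-D3(BJ)/def2-SVP in the gas phase. The blind forecast of 36.0 kcal/mol for the barrier in electronic energy above the minimum at the reactant end of the path at B3LYP-D3(BJ)/def2-SVP in the gas phase turned out 3.0 kcal/mol too low.

B: What of the shape of the path?

A: The blind forecast that the path would run in one stage holds: the path runs in one stage.

B: Where do C1, H1 and C3 stand at the close of the stretch?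

A: 100% into the stretch of the path in which the bonds change, the electronic energy at B3LYP-D3(BJ)/def2-SVP in the gas phase stands at 24.8 kcal/mol above the minimum at the reactant end of the path; H1-C3 is 1.11 Å long (bond order 0.88), H1-C1 is 2.02 Å long (0.05). The point at 100% of that stretch is not the path's end: its energy stands 13.4 kcal/mol above the minimum at the product end of the path. The step carries a reaction energy that comes to 11.4 kcal/mol in electronic energy between the minima at the two ends of the path at B3LYP-D3(BJ)/def2-SVP in the gas phase.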